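Which bonds have to be made and broken is read from the atom labels of the reaction `[cH:6]1[cH:1][n:5][n:8][cH:2][n:10]1.COC[CH:9]=[CH2:7]>>COC[C@H:9]1[C@H:2]2[N:8]=[N:5][C@H:1]([CH:6]=[N:10]2)[CH2:7]1`. As drawn, from left to right, this step is a Diels-Alder reaction of an azine with an alkene. C1-C7 and C2-C9 are the new bonds on the product side, and no bond of the reactants is gone. The azine is a triazine, a six-membered ring of three carbon and three nitrogen atoms. The alkene is allyl methyl ether. In the azine, C1 bears one hydrogen and is bonded to N5 and C6, while C2 bears one hydrogen and stands between N8 and N10. In the alkene, C7 is the terminal methylene carbon of the double bond to C9, and C9 bears one hydrogen and the methoxymethyl group. On the product side, N5-N8 and C6-N10 rise to double bonds, while C1-N5, N8-C2, C6-C1, C2-N10 and C7-C9 drop to single bonds. The product is a bicyclic molecule with C1 and C2 as its bridgeheads, joined by three two-atom bridges: N5 and N8, C6 and N10, C7 and C9. One set of geometries, optimised at B3LYP-D3(BJ)/def2-SVP, serves both levels; each reaction energy is taken between the separate, relaxed molecules of the two sides; all energies are electronic energies in the gas phase. From M06-2X/def2-TZVP to ωB97M-V/def2-TZVP this step's reaction energy goes from -18.6 kcal/mol to -21.1 kcal/mol; the shift is -2.5 kcal/mol. For this class (586 counted steps), the median shift is -3.1 kcal/mol, with eight of ten between -3.7 kcal/mol and -2.6 kcal/mol; this step is among those counted and lies over that span. For a further step of this class, its reaction energy at M06-2X/def2-TZVP less 3.1 kcal/mol stands for the one at ωB97M-V/def2-TZVP, give or take 0.6 kcal/mol, that span's farthest reach from its median; the margin tells how well the one level can stand in for the other in this class, not how accurate either is. Applied to this step, the rule turns -18.6 kcal/mol into -21.7 kcal/mol (less 3.1 kcal/mol); at ωB97M-V/def2-TZVP the calculation gives -21.1 kcal/mol, a gap of 0.6 kcal/mol, inside the margin; since the margin is the span's longer side, a step beyond the end nearer the median can still lie inside it.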